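How does the silyl group travel round this ring, and what does the path look like on the way?

Let us take it patiently and begin at the reactant end, with the drawing in front of us: `COc1ccccc1[C:2]1=[CH:8][CH:9]=[CH:7][C@H:4]1[SiH3:3]>>COc1ccccc1[C:2]1=[CH:4][C@H:7]([SiH3:3])[CH:9]=[CH:8]1`.

Read the left side atom by atom. The ring has five carbon atoms. C2 carries a benzene ring with a methoxy group beside the point of attachment, and C2 is joined by a double bond to C8. C8 is joined by a single bond to C9, C9 by a double bond to C7, and C7 by a single bond to C4. C4 is bonded to C2 as well, and it holds one hydrogen and the silyl group, whose silicon is Si3.

Now read the right side. Si3 stands on C7, and C4 holds its hydrogen and has a double bond to C2. C9 and C8 are joined by a double bond too. The benzene ring with its methoxy group is drawn alike on both sides.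

Set the two sides next to each other. Si3-C7 forms and Si3-C4 breaks. In the five-membered ring, C4-C2 rises to a double bond and C9-C8 rises to a double bond, while C7-C9 drops to a single bond and C8-C2 drops to a single bond.

As drawn, from left to right, this step is a [1,5]-sigmatropic shift of a silyl group around a cyclopentadiene ring.

We need two conventions for the path. The bond orders are of Wiberg's kind, in the IAO basis. Unless something else is named, an energy here is an electronic energy at B3LYP-D3(BJ)/def2-SVP in the gas phase, and a barrier is counted from the minimum at the reactant end of the path.

Keep your eye on Si3 and on its distances to C7 and C4. 25% into the stretch of the path in which the bonds change, the electronic energy at B3LYP-D3(BJ)/def2-SVP in the gas phase stands at 9.8 kcal/mol above the minimum at the reactant end of the path; Si3-C7 is 2.36 Å long (bond order 0.16), Si3-C4 is 1.99 Å long (0.70).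

Where along the shift of Si3 from C4 to C7 does the transition state lie? The transition state comes at 45% of the stretch of the path in which the bonds change.

How far have Si3-C7 and Si3-C4 changed as a pair at that transition state? The two forming and breaking bonds have made 50% of their change in bond order at the transition state, on average: by that measure (under 40% early, over 60% late) it is central; where it lies on the way, in per cent of the stretch, is another measure. Along the path the bonds change in one stage.

How high is the barrier for taking Si3 across to C7? In the calculation the climb comes out as a 14.6 kcal/mol barrier in electronic energy above the minimum at the reactant end of the path at B3LYP-D3(BJ)/def2-SVP in the gas phase. The calculation sets beside it a 12.5 kcal/mol barrier in electronic energy above the minimum at the reactant end of the path at ωB97M-V/def2-TZVP//B3LYP-D3(BJ)/def2-SVP in the gas phase.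

Look again at Si3, C7 and C4. 75% into the stretch of the path in which the bonds change, the electronic energy at B3LYP-D3(BJ)/def2-SVP in the gas phase stands at 8.2 kcal/mol above the minimum at the reactant end of the path; Si3-C7 is 1.96 Å long (bond order 0.73), Si3-C4 is 2.43 Å long (0.12). At 75% of that stretch the path is not yet at its end: the energy there lies 5.8 kcal/mol above the minimum at the product end of the path. For the step as drawn, the calculation gives a reaction energy in electronic energy between the minima at the two ends of the path at B3LYP-D3(BJ)/def2-SVP in the gas phase that comes to 2.4 kcal/mol.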